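`N[CH:4]([C:5](=O)O)[N:3](O)[NH2:7]`

Which bonds change in this step, and how high is its barrier?

The ring of atoms in which the bonds change holds four atoms at the saddle point, C4, C5, N7 and N3, in the step `N[CH:4]([C:5](=O)O)[N:3](O)[NH2:7]>>O=[C:5](O)[NH2:7].N/[CH:4]=[N:3]\O`. A carbon-nitrogen bond forms, a carbon-carbon bond breaks, a nitrogen-nitrogen bond breaks and a carbon-nitrogen single bond becomes a double bond: this pattern the step shares with the other members of its class, steps that start from one molecule, all from a public data set, all recomputed at one level. The sorting looks at the changing bonds and at which of them share an atom, at nothing beyond in the molecule; the members hold up to 9 non-hydrogen atoms.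

The reactant `N[CH:4]([C:5](=O)O)[N:3]([NH2:7])O` is a carboxylic acid, and its carboxyl carbon is C5, which bears a carbonyl oxygen and a hydroxyl group. C5 is bonded to C4, a carbon that also carries an amino group, one hydrogen and N3. N3 bears a hydroxyl group and N7, and it has no hydrogen of its own. N7 is the terminal amino nitrogen of this nitrogen-nitrogen link, with two hydrogens. C5 and N7 are linked in the reactant through C4 and N3 alone.

C5-N7 forms, C5-C4 breaks, N7-N3 breaks, and C4-N3 rises to a double bond. The one molecule becomes two. In `[NH2:7][C:5](=O)O`, C5 now bears N7 beside its carbonyl oxygen and hydroxyl group. In `N/[CH:4]=[N:3]\O`, C4 bears its amino group, one hydrogen and the double bond to N3, and N3 bears that double bond and its hydroxyl group.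

The two barriers are taken from the minimum at the reactant end of the path; one level serves throughout, B3LYP-D3(BJ)/def2-SVP, for geometries and harmonic frequencies too; free energies are for an ideal gas at 1 atm, 298.15 K; in this class one molecule passes through the saddle point. To reach a free energy of activation the electronic barrier is corrected for zero-point energy, for thermal enthalpy and, through minus the temperature times its change, for entropy. This step has an electronic barrier of 67.6 kcal/mol; in free energy it stands at 64.8 kcal/mol: a correction of -2.8 kcal/mol. The class is counted over 55 steps: their median correction is -2.7 kcal/mol, and four in five of them fall between -4.3 kcal/mol and -1.0 kcal/mol; the step told here lies inside that range. A margin of 1.7 kcal/mol around the electronic barrier less 2.7 kcal/mol took in at least four in five of these steps: keep it for a further step. What the median correction gives here, 64.9 kcal/mol, misses the computed 64.8 kcal/mol by 0.1 kcal/mol: inside the margin.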